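`CC[C:1]#[N+:7][N-:3]C.Fc1ccc([C:6]#[CH:4])cc1`

Two bonds have to be made here, C1-C6 and N3-C4, and every atom on the left reappears on the right. The step as drawn is `CC[C:1]#[N+:7][N-:3]C.Fc1ccc([C:6]#[CH:4])cc1>>CC[c:1]1[n:7][n:3](C)[cH:4][c:6]1-c1ccc(F)cc1`. The step drawn here, read from left to right, is a 1,3-dipolar cycloaddition of a nitrile imine to an alkyne.

Trust nothing but the labels, and read the left side atom by atom. C1 carries the ethyl group and is joined by a triple bond to N7, which bears the formal positive charge. N3 bears the formal negative charge and carries the methyl group. In the alkyne, C6 carries the fluorophenyl group and C4 carries the terminal hydrogen. The product as drawn holds a five-membered ring. In it C1 keeps the ethyl group, N3 the methyl group and C6 the fluorophenyl group, with C4 as the one ring carbon bearing hydrogen. Nothing is broken outright: C1-N7 and C6-C4, triple bonds on the left, both stay as ring bonds on the right.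

Those are the drawn facts, and the rest has to come from the calculation. Any number needs its terms stated. For what comes, read every energy as electronic energy at B3LYP-D3(BJ)/def2-SVP in the gas phase unless the sentence names something else, and every barrier as measured from the complex of the two partners. Bond orders are Wiberg bond orders in the IAO basis.

Where does the transition state lie? The transition state lies at 22% of the stretch of the path in which the bonds change. What separates C1 from C6, and N3 from C4, at that place? 22% of the way along the stretch of the path in which the bonds change the electronic energy at B3LYP-D3(BJ)/def2-SVP in the gas phase lies 10.9 kcal/mol above the complex of the two partners; C1-C6 measures 2.40 Å (bond order 0.19), N3-C4 measures 2.31 Å (0.23).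

How high is that climb? The calculation gives a barrier of 10.9 kcal/mol at B3LYP-D3(BJ)/def2-SVP in the gas phase, in electronic energy, above the complex of the two partners. Beside it stands a barrier of 12.2 kcal/mol at ωB97M-V/def2-TZVP//B3LYP-D3(BJ)/def2-SVP in the gas phase, in electronic energy, above the complex of the two partners.

How far have the two forming bonds come by their bond orders at that saddle point? The two forming bonds have made 16% of their change in bond order at the transition state, on average: by that measure (under 40% early, over 60% late) it is early; where it lies on the way, in per cent of the stretch, is another measure.

The path has a single stage. A sceptic still presses on the two new bonds: do C1-C6 and N3-C4 change together, or one after the other? Along the path N3-C4 and C1-C6 change together. And where does each reach the midpoint of its change? C1-C6 has made half of its change by 52% of the stretch of the path in which the bonds change, and N3-C4 has made half of its change by 51% of that stretch.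

Now C1-C6 and N3-C4 near the far edge of the stretch: how short have they become, and how strong? 98% of the way along the stretch of the path in which the bonds change the electronic energy at B3LYP-D3(BJ)/def2-SVP in the gas phase lies 82.3 kcal/mol below the complex of the two partners; C1-C6 measures 1.48 Å (bond order 1.20), N3-C4 measures 1.41 Å (1.21).

At 98% of that stretch the path is not yet at its end: the energy there lies 20.7 kcal/mol above the minimum at the product end of the path. The step as drawn comes with a -103.0 kcal/mol reaction energy at B3LYP-D3(BJ)/def2-SVP in the gas phase, in electronic energy, between the minima at the two ends of the path.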